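`C[Si](C)(C)[N:2]=[N+:9]=[N-:7].CC(=O)[C:4]#[CH:1]`

Student: A paper quotes one barrier for this cycloaddition; how does that number depend on the level at which it is evaluated?

Tutor: Start with the bonds. N2-C1 forms and N7-C4 forms. These are the two new bonds, and they join the azide `C[Si](C)(C)N=[N+]=[N-]` to the alkyne `C#CC(C)=O`. With labels, the whole step is `C[Si](C)(C)[N:2]=[N+:9]=[N-:7].CC(=O)[C:4]#[CH:1]>>CC(=O)[c:4]1[n:7][n:9][n:2]([Si](C)(C)C)[cH:1]1`. N2 carries the trimethylsilyl group, N9 is the middle nitrogen, and N7 is the far end of the azide. C1 is the alkyne carbon that bears hydrogen, and C4 is the one attached to the acetyl group. At the saddle point the reacting atoms N2, N9, N7, C4 and C1 form a ring of five atoms. The product is `CC(=O)[c:4]1[cH:1][n:2]([Si](C)(C)C)[n:9][n:7]1`, with the silyl group still on N2.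

The saddle point and the minima on both sides were optimised at B3LYP-D3(BJ)/def2-SVP in the gas phase. Every other level here is a single point on those geometries. That leaves open questions. What does going to each other level do to the barrier? How high is the barrier at each level?

Before any energy, the convention: energies are given in electronic energy at B3LYP-D3(BJ)/def2-SVP in the gas phase, unless something else is named, and a barrier is counted from the separated molecules.

Take the shifts in turn, beginning with the level whose name lacks only the dispersion term. In the calculation, going from B3LYP-D3(BJ)/def2-SVP to B3LYP/def2-SVP//B3LYP-D3(BJ)/def2-SVP, in electronic energy in the gas phase, raises the barrier, counted from the separated molecules, by 6.0 kcal/mol. For the remaining level, which has another name in both of its parts, going from B3LYP-D3(BJ)/def2-SVP to M06-2X/def2-TZVP//B3LYP-D3(BJ)/def2-SVP, in electronic energy in the gas phase, raises the barrier, counted from the separated molecules, by 7.6 kcal/mol.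

Now the barriers themselves, in the same order of levels. For this saddle point, the barrier in electronic energy above the separated molecules in the gas phase, always with the saddle point and the minima on both sides as optimised at B3LYP-D3(BJ)/def2-SVP, comes to 12.6 kcal/mol at B3LYP-D3(BJ)/def2-SVP, 18.6 kcal/mol at B3LYP/def2-SVP and 20.2 kcal/mol at M06-2X/def2-TZVP.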